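Start with what the drawing settles before any energy is asked for: `C[C:3]1=[CH:6][C@@H:8](C2OCCO2)[O:5]1>>C[C:3](/[CH:6]=[CH:8]/C1OCCO1)=[O:5]`. On the left stands a four-membered ring of C3, C6, C8 and O5, with its one double bond between C3 and C6. C3 carries a methyl group. C6 carries one hydrogen. C8 carries one hydrogen and a five-membered ring with two oxygen atoms, and that outer ring reaches the right side as drawn, as does the methyl group. On the right the four-membered ring is gone: C3 bears O5 as a carbonyl oxygen, and C6 and C8 are joined by a double bond.

As drawn, from left to right, this step is a four-electron ring opening of a 2H-oxete.

What has to change can be listed from the drawings alone. O5-C8 breaks. O5-C3 rises to a double bond. C6-C8 rises to a double bond. C3-C6 drops to a single bond.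

A sceptic then asks what stands behind any number for this change. Where were the structures found? The saddle point and the minima on both sides were optimised at B3LYP-D3(BJ)/def2-SVP in the gas phase; the energies at B3LYP/6-31G(d) and ωB97X-D/6-311+G(d,p) are single points on those structures. Two questions stay open. How high is the barrier of this step? And how far does that figure depend on the level at which the energy is taken? Each number here needs its level beside it. Throughout, energies are given in electronic energy at B3LYP-D3(BJ)/def2-SVP in the gas phase, unless something else is named, and a barrier is counted from the reactant at its lowest located minimum.

What does going to the first of the other two levels do to the barrier? In electronic energy in the gas phase, the change from B3LYP-D3(BJ)/def2-SVP to B3LYP/6-31G(d)//B3LYP-D3(BJ)/def2-SVP moves the barrier, counted from the reactant at its lowest located minimum, by 0.5 kcal/mol, which counts as about the same. And going to the second? In electronic energy in the gas phase, the change from B3LYP-D3(BJ)/def2-SVP to ωB97X-D/6-311+G(d,p)//B3LYP-D3(BJ)/def2-SVP raises the barrier, counted from the reactant at its lowest located minimum, by 2.0 kcal/mol.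

Those are differences. What are the barriers themselves? The barrier in electronic energy above the reactant at its lowest located minimum in the gas phase, always with the saddle point and the minima on both sides as optimised at B3LYP-D3(BJ)/def2-SVP, comes to 25.8 kcal/mol at B3LYP-D3(BJ)/def2-SVP, 25.3 kcal/mol at B3LYP/6-31G(d) and 27.8 kcal/mol at ωB97X-D/6-311+G(d,p).

The energy of the step as a whole is a separate question: how far apart do the two sides lie at each of these levels? The calculation puts the step at a -25.8 kcal/mol reaction energy in electronic energy between the separate, relaxed molecules of the two sides at B3LYP-D3(BJ)/def2-SVP in the gas phase. Next comes a -26.6 kcal/mol reaction energy in electronic energy between the separate, relaxed molecules of the two sides at B3LYP/6-31G(d)//B3LYP-D3(BJ)/def2-SVP in the gas phase. The last figure is a -24.6 kcal/mol reaction energy in electronic energy between the separate, relaxed molecules of the two sides at ωB97X-D/6-311+G(d,p)//B3LYP-D3(BJ)/def2-SVP in the gas phase.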